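Question: for the fragmentation `C/[CH:2]=[N:5]/[C:9](C)(N)[CH:8](C)[CH3:4]>>C[CH2:2]/[N:5]=[C:9](\C)N.C[CH:8]=[CH2:4]`, how high is the barrier, how long are the breaking bonds at the saddle point, and where on the path does that saddle point lie?

The forecaster pictured a cyclic shift of six electrons on seeing the structures. As drawn, `C/[CH:2]=[N:5]/[C:9](C)(N)[CH:8](C)[CH3:4]` falls apart into `C[CH2:2]/[N:5]=[C:9](\C)N` and `[CH2:4]=[CH:8]C`. The hydrogen H4 leaves the methyl carbon C4 and goes to the imine carbon C2. The bond C9-C8 breaks, C2-N5 drops to a single bond, C9-N5 rises to a double bond, and C8-C4 rises to a double bond. The reacting atoms form a ring of six atoms at the transition state.

The forecaster reasoned that the amino group on C9 would feed its lone pair into the developing double bond to N5, and that this help would already be felt at the saddle point. It reasoned further that the substituents gathered on the quaternary carbon C9 would weaken the bond to C8. Both effects were expected to ease the fragmentation relative to a plain hydrocarbon case. The forecaster thought that cleaving a carbon-hydrogen bond and a carbon-carbon bond in one motion would still cost a good deal of energy. For the geometry, the forecaster assumed that the hydrogen would sit roughly midway between C4 and C2, and that the carbon-carbon bond would be clearly stretched. With the hydrogen about midway and the carbon-carbon bond partly cleaved, the forecaster judged that the transition state should be called central.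

Now the geometry of the optimised saddle point, beginning with the hydrogen donor. The starting structure has C4-H4 measuring 1.10 Å at the reactant end of the path, and the saddle point has C4-H4 measuring 1.32 Å at the transition state. The forecast of 1.35 Å for C4-H4 was 0.03 Å too long, which counts as a hit. On the acceptor side, C2-H4 at the transition state, 1.44 Å, is longer than C4-H4, 1.32 Å. The carbon-carbon bond comes next: the calculation finds C9-C8 measuring 1.57 Å at the reactant end of the path and C9-C8 measuring 2.36 Å at the transition state. For this distance, the forecast of 2.15 Å for C9-C8 was 0.21 Å too short.

How far have the bonds come? A word on the measures: the charges are IAO charges and the bond orders are of Wiberg's kind, in the IAO basis, at B3LYP-D3(BJ)/def2-SVP. In these terms C4-H4 has covered 45% of the way to its product bond order at the transition state, and C2-H4 has covered 42% of the way to its product bond order. For the skeleton bond, C9-C8 has covered 68% of the way to its product bond order. Over all of them, on average the three forming and breaking bonds stand at 52% of their change in bond order. As to the place of the saddle point on the path, the blind forecast that the transition state would be central holds: the saddle point is central.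

The energy remains. By convention, the level is ωB97M-V/def2-TZVP//B3LYP-D3(BJ)/def2-SVP in the gas phase and the energies are given in electronic energy, unless something else is named; a barrier is counted from the minimum at the reactant end of the path. The products' side of the path lies at a reaction energy in electronic energy between the minima at the two ends of the path at ωB97M-V/def2-TZVP//B3LYP-D3(BJ)/def2-SVP in the gas phase that comes to 12.0 kcal/mol. Two other functionals set the scene for the climb, with a barrier of 45.4 kcal/mol in electronic energy above the minimum at the reactant end of the path at B3LYP-D3(BJ)/def2-SVP in the gas phase. Next comes a barrier of 53.2 kcal/mol in electronic energy above the minimum at the reactant end of the path at M06-2X/def2-TZVP//B3LYP-D3(BJ)/def2-SVP in the gas phase. The reference calculation yields a barrier of 55.9 kcal/mol in electronic energy above the minimum at the reactant end of the path at ωB97M-V/def2-TZVP//B3LYP-D3(BJ)/def2-SVP in the gas phase. The blind forecast of 38.0 kcal/mol for the barrier in electronic energy above the minimum at the reactant end of the path at ωB97M-V/def2-TZVP//B3LYP-D3(BJ)/def2-SVP in the gas phase was 17.9 kcal/mol too low.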